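Start with what sits at the reacting atoms, straight off the drawing: `CO[C:1](=[O:4])[CH-:7][N+:9]#[C:6]c1ccc(F)cc1>>CO[c:1]1[o:4][c:6](-c2ccc(F)cc2)[n:9][cH:7]1`. The step drawn here, read from left to right, is a ring closure of a C-acyl nitrile ylide to an oxazole. C6 carries the para-fluorophenyl group and is triple-bonded to N9, which bears the formal positive charge. N9 is also bonded to C7, which holds one hydrogen and the formal negative charge. C7 is in turn bonded to C1, the carbonyl carbon of the methyl ester, so the ester group sits right next to the negatively charged carbon. C1 bears the methoxy group and is double-bonded to O4. The carbonyl oxygen O4 is the atom that bonds to C6: C6-O4 forms, and this one new bond closes a five-membered ring of C1, O4, C6, N9 and C7. Within that ring, C7-C1 rises to a double bond, C1-O4 drops to a single bond and C6-N9 drops to a double bond. Both formal charges are gone in the product, where O4 is the ring oxygen between C1 and C6. Barriers from the reactant at its lowest located minimum, in electronic energy, in the gas phase, on geometries optimised at B3LYP-D3(BJ)/def2-SVP. The barrier of this step: 8.2 kcal/mol at M06-2X/def2-TZVP; 7.2 kcal/mol at ωB97M-V/def2-TZVP; the move, -1.0 kcal/mol. In its class 53 steps are computed alike, median move -1.9 kcal/mol; between -3.2 kcal/mol and -1.3 kcal/mol fall eight of ten moves: this step lies over the upper end of that span. The class's median added to the barrier at M06-2X/def2-TZVP estimates the barrier at ωB97M-V/def2-TZVP for a next step computed alike, 1.3 kcal/mol being the allowance: no fewer than eight of ten counted steps lay within the allowance. With nothing added this step's barriers at M06-2X/def2-TZVP and at ωB97M-V/def2-TZVP lie 1.0 kcal/mol apart; the sum comes to 6.3 kcal/mol with the median, 0.9 kcal/mol away: within the allowance; the allowance is the greater distance from the median to an end of the span, so a step past the end nearer the median may still lie within it. This step is one of the 53 steps counted.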